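The reaction as drawn is `CC(C)/[CH:4]=[S+:2]/[O-:8].C=CC[CH:5]=[CH2:1]>>C=CC[C@H:5]1[O:8][S:2][C@@H:4](C(C)C)[CH2:1]1`. Its reacting carbon C4 carries one hydrogen and an isopropyl group, and it is joined by a double bond to S2, which bears a formal positive charge. O8, with a formal negative charge, hangs on S2. In the other molecule, C5 carries one hydrogen and an allyl group, while C1 is a plain methylene end with two hydrogens. The step drawn here, read from left to right, is a 1,3-dipolar cycloaddition of a sulfine (a thiocarbonyl oxide) to an alkene. This sulfine has two forms, and this step starts from the one with the larger group on carbon across from the oxygen; its barrier and reaction energy count from that form alone. Of the two molecules, partner A is `CC(C)/[CH:4]=[S+:2]/[O-:8]`, which bears S2, C4 and O8, and partner B is `C=CC[CH:5]=[CH2:1]`, which bears C1 and C5.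

The drawing fixes the bond changes. C4-C1 and O8-C5 form, and they close a five-membered ring that runs through C1, C4, S2, O8 and C5. C4-S2 drops to a single bond, and so does C1-C5. The other alkene, at the end of the allyl group, appears unchanged in the product. The structures leave several questions open. How long are the new bonds at the saddle point, how far has each come, and does the path pass through an intermediate? Which partner gives electrons? What does it cost to bend each partner into shape? For the answers, the bond orders are of Wiberg's kind, in the IAO basis and the charges are IAO charges, at B3LYP-D3(BJ)/def2-SVP.

The saddle point has the endo shape, with the allyl group as the reference group, and the reacting atoms form a ring of five atoms. The optimised structure shows lengths of 2.16 Å for C4-C1 and 2.33 Å for O8-C5 at the transition state, and it has a single imaginary frequency of 372i cm-1. The finished ring has C4-C1 at 1.55 Å at the product end of the path and O8-C5 at 1.43 Å. In terms of bonding, the saddle point has a bond order of 0.42 for C4-C1 at the transition state and a bond order of 0.26 for O8-C5. Measured against the ring, C4-C1 has covered 41% of the way to its product bond order, and O8-C5 has covered 27% of the way to its product bond order. Across the pair, the two forming bonds have made 34% of their change in bond order on average. The bonds of the starting framework stand at a bond order of 1.29 for C4-S2, a bond order of 1.53 for C1-C5 and a bond order of 1.15 for S2-O8. Where between reactant and product does this point lie? This is an early transition state. And is there an intermediate on the way? The path has a single stage.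

Now the direction of electron flow. Partner B has given up 0.10 e of charge at the transition state, and partner A has taken up 0.10 e of charge at the transition state. The frontier orbitals bear on the same question: the gap from the HOMO of partner A to the LUMO of partner B at B3LYP-D3(BJ)/def2-SVP, 6.9 eV, is larger than the gap from the HOMO of partner B to the LUMO of partner A at B3LYP-D3(BJ)/def2-SVP, 5.1 eV.

How high is the barrier? What follows is free energy (low modes after Grimme, 1 atm) at ωB97M-V/def2-TZVP on geometries from B3LYP-D3(BJ)/def2-SVP in the gas phase, with each barrier counted from the complex of the two partners, wherever nothing else is named. For this step the calculation gives a 24.9 kcal/mol barrier above the complex of the two partners, in free energy (low modes after Grimme, 1 atm) at ωB97M-V/def2-TZVP//B3LYP-D3(BJ)/def2-SVP in the gas phase. The cost of bending the partners comes from a separate account, which starts from the separated molecules: the 15.0 kcal/mol of electronic energy to distort partner A, the 8.0 kcal/mol of electronic energy to distort partner B and the electronic interaction energy of -15.7 kcal/mol between them add up to the barrier of 7.3 kcal/mol in electronic energy above the separated molecules at B3LYP-D3(BJ)/def2-SVP in the gas phase. Where does the step end? The path closes at the ring, with a reaction energy of -26.0 kcal/mol between the minima at the two ends of the path, in free energy (low modes after Grimme, 1 atm) at ωB97M-V/def2-TZVP//B3LYP-D3(BJ)/def2-SVP in the gas phase.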